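`C[Si](C)(C)C[C@H:2]1[C:7](C)=[CH:3][S:6]1>>C[Si](C)(C)C/[CH:2]=[C:7](\C)[CH:3]=[S:6]`

`CC(C)O[C@@H:2]1[C:7](C)=[CH:3][S:6]1>>CC(C)O/[CH:2]=[C:7](\C)[CH:3]=[S:6]`

Read from left to right, both reactions drawn here are of one class: each is a four-electron ring opening of a 2H-thiete.

The one change between the two structures is the group on C2: the (trimethylsilyl)methyl member carries a (trimethylsilyl)methyl group there, the isopropoxy member an isopropoxy group. The rest of the drawn skeleton is the same in both. Each reactant is a four-membered ring of one sulfur and three carbons, with one double bond in the ring. Going round, S6 is bonded to C2, C2 to C7, C7 to C3 and C3 back to S6, and the ring double bond is C3-C7. C7 carries a methyl group, C3 a hydrogen, and C2 a hydrogen beside the changed group.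

In both reactions one bond breaks and none forms: S6-C2 breaks and the ring opens. C3-C7 drops to a single bond, while S6-C3 and C7-C2 each rise to a double bond.

The changed group sits directly on a reacting atom: C2 loses its bond to sulfur and gains a double bond to C7. In the (trimethylsilyl)methyl member a methylene carbon joins the silicon to C2; in the isopropoxy member the oxygen is bonded to C2 itself.

Each product is an open-chain thioaldehyde: C3 holds the sulfur by a double bond and stays bonded to C7, which keeps its methyl group, and C2 bears its hydrogen and the changed group.

The geometries come from B3LYP-D3(BJ)/def2-SVP for both kinds of energy, the harmonic frequencies from the same level; the numbers compared are barriers at B3LYP-D3(BJ)/def2-SVP in the gas phase; the zero of both barriers is the reactant at its lowest located minimum; which barrier is the lower is said only for gaps over 1.0 kcal/mol; a free energy here means 298.15 K and an ideal gas at 1 atm for every molecule.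

For the (trimethylsilyl)methyl member the barrier in electronic energy is 15.9 kcal/mol, for the isopropoxy member it is 8.8 kcal/mol; the gap is 7.1 kcal/mol, and the lower barrier is the isopropoxy member's.

In free energy the calculation gives 14.8 kcal/mol for the (trimethylsilyl)methyl member and 8.1 kcal/mol for the isopropoxy member; the gap is 6.7 kcal/mol, and the lower barrier is the isopropoxy member's.

The (trimethylsilyl)methyl member's barrier moves by -1.1 kcal/mol from electronic energy to free energy, the isopropoxy member's by -0.7 kcal/mol; the gap, the isopropoxy member's barrier less the (trimethylsilyl)methyl member's, goes from -7.1 kcal/mol to -6.7 kcal/mol: a move of 0.4 kcal/mol.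

Across 114 counted pairs of 91 reactions in this class, the same change of the kind of energy moves a barrier by 1.2 kcal/mol in the median and a pair's gap by 0.2 kcal/mol, sizes without sign; eight of ten gaps move by 0.5 kcal/mol or less; where the gap is called in electronic energy, in 72 pairs, the order holds in free energy in 69, turns in none and is too close to call in 3; this pair is one of those counted.

With a further pair of the class in view, the estimate of the gap in free energy is the gap in electronic energy, to within 0.5 kcal/mol in eight cases of ten; against a gap's 0.2 kcal/mol, a barrier's own median move is 1.2 kcal/mol: twice as much or more; what is counted is what the change of the kind of energy does to a pair's gap, not the error of the harmonic treatment.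

With 0.4 kcal/mol, the move of this pair's gap lies within the allowance of 0.5 kcal/mol; the isopropoxy member has the lower barrier in electronic energy and in free energy alike: the order holds.

How often such an estimate holds was counted on some computed cases of the class; for further cases it may hold less often.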